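Today you have one pair of starting structures and two ways to join them. The pair is `CCC[C:7](=[C:6]=[O:8])[C:1](C)=[O:2]` and `CO[C:10]#[CH:9]`, and what differs between the paths is which alkyne carbon goes to which end of the ketene. Read the labels with me. In the ketene, C6 is the carbon that carries O8 and is joined to C7; C7 also bears the propyl group and the acetyl carbon C1, and C1 carries O2, the acyl oxygen. In the alkyne, C10 bears the methoxy group and C9 bears the hydrogen. What has to connect? O2 and C6 are the two ends that take up the alkyne, and each of them takes one of its carbons.

Here is the first option, the substituted carbon at ketene carbon path: `CCC[C:7](=[C:6]=[O:8])[C:1](C)=[O:2].CO[C:10]#[CH:9]>>CCC[c:7]1[c:6](=[O:8])[c:10](OC)[cH:9][o:2][c:1]1C`. O2-C9 forms and C6-C10 forms, which places the methoxy-bearing carbon on the ketene carbon, and the product is `CCCc1c(C)occ(OC)c1=O`. The second option is the substituted carbon at acyl oxygen path: `CCC[C:7](=[C:6]=[O:8])[C:1](C)=[O:2].CO[C:10]#[CH:9]>>CCC[c:7]1[c:6](=[O:8])[cH:9][c:10](OC)[o:2][c:1]1C`. O2-C10 forms and C6-C9 forms, which places the methoxy-bearing carbon on the acyl oxygen, and the product is `CCCc1c(C)oc(OC)cc1=O`. Each product is drawn with a six-membered ring.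

One convention before we go on: by bond order is meant the Wiberg bond order in the IAO basis, by charge the IAO charge, at B3LYP-D3(BJ)/def2-SVP. What do you want to know now? How far has each new bond come at its transition state, how high is each barrier, and what on the atoms goes along with the barrier? Let us take these in turn.

Start with the ketene-carbon option. The optimised structure has O2-C9 at 2.17 Å and C6-C10 at 2.06 Å at the transition state of the substituted carbon at ketene carbon path. Now turn to the other pairing, where the calculation has O2-C10 at 2.61 Å and C6-C9 at 2.10 Å at the transition state of the substituted carbon at acyl oxygen path. Which of these two bonds has come further? At the transition state of the substituted carbon at acyl oxygen path, O2-C10 is less advanced than C6-C9. And where do the saddle points stand on the way from reactants to products? The transition state is early in both paths.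

Now for the energies, and you need their convention. The setting, unless another is named: electronic energy, ωB97M-V/def2-TZVP//B3LYP-D3(BJ)/def2-SVP, the gas phase, with a barrier measured from the separated molecules. How high does each path go from that common zero? From the substituted carbon at ketene carbon path to the substituted carbon at acyl oxygen path the barrier in electronic energy above the separated molecules at ωB97M-V/def2-TZVP//B3LYP-D3(BJ)/def2-SVP in the gas phase goes down by 13.8 kcal/mol, from 27.2 kcal/mol to 13.4 kcal/mol. What does that say about the fork? The substituted carbon at acyl oxygen path is favoured over the substituted carbon at ketene carbon path, of the paths computed. Beside that stands a second count: the barrier in electronic energy above the separated molecules at B3LYP-D3(BJ)/def2-SVP in the gas phase on the substituted carbon at ketene carbon path, 19.7 kcal/mol, is higher than that on the substituted carbon at acyl oxygen path, 7.2 kcal/mol. And what do the two products come to, set against the starting pair? The reaction energy in electronic energy between the separate, relaxed molecules of the two sides at ωB97M-V/def2-TZVP//B3LYP-D3(BJ)/def2-SVP in the gas phase on the substituted carbon at ketene carbon path, -61.4 kcal/mol, is higher than that on the substituted carbon at acyl oxygen path, -72.9 kcal/mol.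

Now look at the atoms at the saddle points, and begin with the alkyne. Its two carbons carry a charge of -0.17 e on C9 at the transition state of the substituted carbon at ketene carbon path and a charge of 0.10 e on C10. In the other pairing, the calculation has a charge of 0.27 e on C10 at the transition state of the substituted carbon at acyl oxygen path and a charge of -0.32 e on C9. What about C6, the ketene carbon? The charge on C6 at the transition state of the substituted carbon at ketene carbon path, 0.43 e, and that at the transition state of the substituted carbon at acyl oxygen path, 0.42 e, are about the same. That leaves O2, the acyl oxygen. The charge on O2 at the transition state of the substituted carbon at ketene carbon path, -0.44 e, is more positive than that at the transition state of the substituted carbon at acyl oxygen path, -0.50 e. Does the charge on O2 go along with the barrier here? In this pair the lower barrier in electronic energy above the separated molecules at ωB97M-V/def2-TZVP//B3LYP-D3(BJ)/def2-SVP in the gas phase goes with the more negative charge on O2 at the transition state.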